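`CC(=O)[N-:2][N+:6](C)=[CH2:4].C/[CH:5]=[CH:1]/C=O`

Bonds C4-C5 and N2-C1 have to be made, and C4-N6 and C5-C1 have to give up their double bonds, in `CC(=O)[N-:2][N+:6](C)=[CH2:4].C/[CH:5]=[CH:1]/C=O>>CC(=O)[N:2]1[N:6](C)[CH2:4][C@H:5](C)[C@H:1]1C=O`. As drawn, from left to right, this step is a 1,3-dipolar cycloaddition of an azomethine imine to an alkene. The azomethine imine `[CH2:4]=[N+:6](C)[N-:2]C(C)=O` is a chain of three atoms: C4, N6 and N2. C4 is a methylene end, double-bonded to N6. N6 bears a methyl group and the formal positive charge. N2 bears an acetyl group and the formal negative charge. The alkene `C/[CH:5]=[CH:1]/C=O` has its double bond between C5 and C1, drawn trans. C5 bears a methyl group and one hydrogen; C1 bears a formyl group and one hydrogen. In `CC(=O)[N:2]1[C@H:1](C=O)[C@@H:5](C)[CH2:4][N:6]1C`, the new bonds C4-C5 and N2-C1 close a five-membered ring of N2, N6, C4, C5 and C1. C4-N6 drops to a single bond, and C5-C1 drops to a single bond. Both nitrogens are neutral as drawn in the ring. C1 now bears N2, C5 now bears C4, and both carbons are drawn as stereocentres. The two barriers are taken from the separated molecules; one level serves throughout, B3LYP-D3(BJ)/def2-SVP in the gas phase, for geometries and harmonic frequencies too; in this class two molecules meet at the saddle point. The path computed for this step runs through the exo saddle point. The zero-point energy is the vibrational energy left at absolute zero; the saddle point's share less the starting point's is added to the electronic barrier. This step's barrier goes from 3.9 kcal/mol in electronic energy to 5.6 kcal/mol with zero-point energy: by +1.7 kcal/mol. Four in five of 101 counted steps of the class show a correction from +1.2 kcal/mol to +1.7 kcal/mol, median +1.5 kcal/mol; this step's correction lies at the upper end of that range. With only the electronic barrier of a further step in hand: add 1.5 kcal/mol, keep 0.3 kcal/mol as margin; at least four of five counted steps lay inside. The rule's answer for this step is 5.4 kcal/mol, the calculated barrier 5.6 kcal/mol; they part by 0.2 kcal/mol: inside the margin. With the geometries unchanged, a better level, ωB97M-V/def2-TZVP, gives this step an electronic barrier of 11.2 kcal/mol.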